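`C[C:9]1=[CH:2]C[CH:5]=[CH:7]1.N#C/[CH:6]=[CH:8]/Cl>>C[C:9]1=[CH:7][C@H:5]2C[C@@H:2]1[C@@H:6](C#N)[C@@H:8]2Cl`

`Cl[C:9]1=[CH:2]C[CH:5]=[CH:7]1.N#C/[CH:6]=[CH:8]/Cl>>N#C[C@H:6]1[C@@H:2]2C[C@@H:5]([CH:7]=[C:9]2Cl)[C@@H:8]1Cl`

Each of the two reactions drawn here, read from left to right, is a Diels-Alder reaction.

The methyl member and the chloro member differ at a single spot: C9 of the five-membered ring carries a methyl group in the methyl member and a chlorine atom in the chloro member. That ring is a substituted cyclopentadiene, with double bonds at C2-C9 and C7-C5, a single bond at C9-C7, and a methylene carbon linking C2 and C5. The partner is the same in both: an alkene with a cyano group on C6 and a chlorine atom on C8, trans across the C6-C8 double bond. In both members two new bonds form, C2-C6 and C5-C8. C2-C9, C7-C5 and C6-C8 each drop to a single bond, and C9-C7 rises to a double bond. The changed group sits on C9, which forms no new bond to the alkene; C9 is the direct neighbour of C2, a carbon that does. Each product is a bridged bicycle: a new six-membered ring runs through C2, C9, C7, C5, C8 and C6, and the methylene carbon bridges C2 and C5. The cyano group stays on C6, the chlorine atom on C8, and the changed group on C9, now at one end of the C9-C7 double bond.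

At 1.0 kcal/mol or less a gap counts as too close to call; for either member a barrier is the height above the separated molecules; every barrier below is an electronic energy in the gas phase; the energies at both levels rest on the geometries optimised at B3LYP-D3(BJ)/def2-SVP. Each member's transition state is the endo one; the exo paths are not compared here. At B3LYP-D3(BJ)/def2-SVP, the methyl member has a barrier of 8.5 kcal/mol and the chloro member one of 11.0 kcal/mol; the gap is 2.5 kcal/mol, and the lower barrier is the methyl member's. For the methyl member the barrier at B3LYP-D3(BJ)/def2-TZVP is 12.8 kcal/mol, for the chloro member it is 15.3 kcal/mol, a gap of 2.5 kcal/mol with the methyl member as the lower. The change from B3LYP-D3(BJ)/def2-SVP to B3LYP-D3(BJ)/def2-TZVP moves the methyl member's barrier by +4.3 kcal/mol and the chloro member's by +4.3 kcal/mol; the gap, the chloro member's barrier less the methyl member's, stays at +2.5 kcal/mol: unchanged to the tenth. For the 3,505 pairs counted in this class, which 3,749 reactions make up, a single barrier moves by a median of 4.1 kcal/mol, the gap of a pair by a median of 0.3 kcal/mol, signs left aside; eight of ten gaps stay within 0.7 kcal/mol; where the gap is called at B3LYP-D3(BJ)/def2-SVP, in 2,051 pairs, the order holds at B3LYP-D3(BJ)/def2-TZVP in 1,809, turns in 2 and is too close to call in 240; this pair is among those counted. Where a further pair of the class comes in, the gap at B3LYP-D3(BJ)/def2-SVP stands for the gap at B3LYP-D3(BJ)/def2-TZVP, give or take 0.7 kcal/mol in eight cases of ten; against a gap's 0.3 kcal/mol, a barrier's own median move is 4.1 kcal/mol: twice as much or more; how true either level is lies outside these numbers. The gap of this pair moves by 0.0 kcal/mol, which lies within the 0.7 kcal/mol that covers eight cases of ten; the pair's order holds: the methyl member has the lower barrier at B3LYP-D3(BJ)/def2-SVP and at B3LYP-D3(BJ)/def2-TZVP.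

How often such an estimate holds was counted on some computed cases of the class; for further cases it may hold less often.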